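Here is the step, start to end: `[Rh+2:6]<-1<-2<-3<-4(<-[cH]5[cH]1[cH]2[cH-]3[cH]45)([O:5]C(=[O:2])C(C)(C)C)<-[n:4]1c(-c2ccnc[cH:1]2)c(ccc1)NS(=O)(c1ccc(cc1)OC)=O>>[Rh+2:6]<-1<-2<-3<-45(<-[O:5]=C(C(C)(C)C)[OH:2])(<-[cH]6[cH]4[cH-]1[cH]2[cH]36)<-[n:4]1cccc(NS(=O)(c2ccc(OC)cc2)=O)c1-c1[c:1]5cncc1`

The methoxy group on the benzene ring leads through a sulfonamide to a pyridine ring, whose N4 sits on Rh6. The ring carbon beside N4 carries a second pyridine ring, and there C1 holds H1. Arrows in the drawing mark ligand atoms that lend electrons to the metal, and neighbouring carbons with arrows are held side-on as one unit. The ligands on Rh6 at the start include cyclopentadienyl and pivalate. O5 is the carboxylate oxygen on the metal, and O2 is the carbonyl oxygen of the same group. At the start C1 touches Rh6, though no bond is drawn. What happens here is a carbon-hydrogen cleavage at rhodium in which a bound carboxylate takes the hydrogen. As drawn, Rh6-C1 and H1-O2 form, and C1-H1 breaks. The source of both energies and geometries is OrbMol v2, a neural network potential. The system carries one positive charge in all, and no counterion was included. Only this step of the cycle was computed. Opening the carboxylate chelate comes before this step and is not in the barrier.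

Given the drawing, the type of step and a note on the start, and no number, the forecaster took the metal for a cationic half-sandwich centre, strongly electrophilic, held by N4, with the pivalate on O5 leaving O2 free as an internal base. It reasoned that the contact of C1 with the metal had already paid much of the cost of turning the aryl ring and opening a site, leaving only a compact proton shuttle that closed a metallacycle. It judged the hydrogen on C1 relatively acidic, on an electron-poor pyridine next to a carbon beside the ring nitrogen, and the coming metal-carbon bond strong, with pivalate a fairly strong base to help. It thought the unsubstituted cyclopentadienyl small and less donating than a permethylated ring, which kept the metal electrophilic and the crowding low. Against that it set a modest strain from planarising the two linked pyridines, twisted by the sulfonamide, and a possible hydrogen bond from the sulfonamide hydrogen to the pivalate in the start, and it still concluded that the barrier was low. It saw the product trading a carboxylate on a cationic metal for a neutral acid held through its carbonyl, partly offset by the new metal-aryl bond, and called the step near thermoneutral and slightly downhill. It pictured a fairly central saddle, with the metal-carbon bond nearly formed and C1-H1 well stretched.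

The calculation follows H1 from C1 to O2. In the first minimum C1-H1 is 1.09 Å, at the transition state 1.29 Å. At the transition state H1-O2 is 1.36 Å, in the second minimum 0.98 Å. Rh6-C1 goes from 2.50 Å through 2.19 Å in the transition state to 2.02 Å. At the transition state Rh6-O5 stands at 2.06 Å; it is 2.02 Å in the first minimum and 2.14 Å in the second minimum. At the transition state the angle C1-H1-O2 comes to 166°. At the saddle point the angle N4-Rh6-C1 is 78°, in the second minimum 79°. At the transition state the angle O5-Rh6-C1 comes to 100°.

OrbMol v2 imitates ωB97M-V/def2-TZVPD; a small network trained at this level on like steps corrected its electronic energies. The electronic energies include no zero-point energy, while a hydrogen moves in this step. The scale is gas-phase electronic energy, from the starting form. The profile opens with a climb of 4.6 kcal/mol to the saddle point. One initial conformer lies behind the barrier. Counted from the start, the final form is 12.4 kcal/mol lower. The final form then faces a return barrier of 17.0 kcal/mol.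

On the barrier the forecaster gave 10.0 kcal/mol, which is 5.4 kcal/mol too high. On end minus start the forecaster offered -3.0 kcal/mol, which is 9.4 kcal/mol too high. The guess for Rh6-C1 at the saddle point, 2.17 Å, was 0.02 Å too short. For C1-H1 at the saddle point the forecast came to 1.33 Å, 0.04 Å too long.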